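The forecaster could see the two structures and the list of bonds that change; it could not see a single number of the calculation.

What is drawn? The reaction is `C[O:7][C@@:4](C)(O)[CH2:1][N:5](C)O>>C[O:7][CH2:1][C@@:4](C)(O)[N:5](C)O`. In the reactant, C4 carries O7 of the methoxy group, a methyl group, a hydroxyl group and the methylene carbon C1. C1 carries N5, and N5 bears a methyl group and a hydroxyl group. In the product, O7 is bonded to C1 and N5 is bonded to C4. C4-O7 and C1-N5 break, and C4-N5 and C1-O7 form, all in the same step. The reacting atoms C1, C4, O7 and N5 make up a ring of four atoms at the transition state.

How costly should such an exchange be? The forecaster reasoned that a double shift without a catalyst would be costly. It reasoned that O7 and N5 would each have to give up a sigma bond while bridging the two carbons. It expected both atoms to be forced into three-centre interactions at the same time. The forecaster thought the lone pairs on O7 and N5 would help a little. It concluded that nothing in the molecule would give real stabilisation of the four-centre array.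

Where should the saddle point lie along the path? The forecaster judged a carbon bearing two oxygens and a carbon bearing one oxygen and one nitrogen to be of similar stability. It concluded that the step should be roughly thermoneutral and that the transition state should sit midway.

How far should the two breaking bonds stretch? The forecaster expected both to be stretched to a comparable degree at the transition state. It argued that the carbon-nitrogen bond should be slightly longer because of the larger nitrogen.

How long are the breaking bonds in the optimised structures? For the bond to the methoxy oxygen, the path has C4-O7 at 1.42 Å at the reactant end of the path and C4-O7 at 2.18 Å at the transition state. The forecast of 1.95 Å for C4-O7 is 0.23 Å shorter than the calculated value.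

On the nitrogen side, the calculation gives C1-N5 at 1.45 Å at the reactant end of the path and C1-N5 at 2.02 Å at the transition state. The forecast of 2.00 Å for C1-N5 is 0.02 Å shorter than the calculated value and counts as a hit. But the guess that the carbon-nitrogen bond would be the longer breaking bond at the transition state does not hold.

What of the two bonds that form? The saddle point has C4-N5 at 2.36 Å and C1-O7 at 1.91 Å. The finished bonds stand at C4-N5 at 1.49 Å at the product end of the path and C1-O7 at 1.40 Å. Around O7, C1-O7 at the transition state, 1.91 Å, is shorter than C4-O7, 2.18 Å.

How far has each bond come at the saddle point? The charges are IAO charges and the bond orders are of Wiberg's kind, in the IAO basis, at B3LYP-D3(BJ)/def2-SVP. The two breaking bonds show a C4-O7 bond order of 0.18 at the transition state and a C1-N5 bond order of 0.37, and the two forming bonds show a C4-N5 bond order of 0.23 and a C1-O7 bond order of 0.38. C4-O7 has covered 83% of the way to its product bond order, and C1-N5 has covered 64% of the way to its product bond order. C4-N5 has covered 22% of the way to its product bond order, and C1-O7 has covered 38% of the way to its product bond order. On average the four forming and breaking bonds stand at 52% of their change in bond order. The blind forecast that the transition state would be central holds: the saddle point is central.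

How do the bonds stand bond by bond? At the transition state, C4-N5 is less advanced than C4-O7, and at the transition state, C1-N5 is further along than C1-O7.

What charge do the two migrating atoms carry? The calculation has a charge of -0.41 e on O7 at the reactant end of the path and a charge of -0.56 e on O7 at the transition state. The nitrogen shows a charge of -0.09 e on N5 at the reactant end of the path and a charge of -0.24 e on N5 at the transition state.

That leaves the energies. Energies are given in electronic energy at M06-2X/def2-TZVP//B3LYP-D3(BJ)/def2-SVP in the gas phase, unless something else is named, and a barrier is counted from the minimum at the reactant end of the path. Between the two ends of the step stands a reaction energy in electronic energy between the minima at the two ends of the path at M06-2X/def2-TZVP//B3LYP-D3(BJ)/def2-SVP in the gas phase that comes to 5.2 kcal/mol. At this level, the step is more uphill than the roughly thermoneutral step that was forecast. The step faces a barrier in electronic energy above the minimum at the reactant end of the path at M06-2X/def2-TZVP//B3LYP-D3(BJ)/def2-SVP in the gas phase that comes to 98.5 kcal/mol. The blind forecast of 50.0 kcal/mol for the barrier in electronic energy above the minimum at the reactant end of the path at M06-2X/def2-TZVP//B3LYP-D3(BJ)/def2-SVP in the gas phase lies 48.5 kcal/mol under the calculated value.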